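`C[CH2:6][CH:1]=O.N/[CH:8]=[CH:4]\N`

Two bonds have to be made here, C6-C4 forms and C1-C8 forms, and one has to go, C6-C1 breaks. The aldehyde `C[CH2:6][CH:1]=O` carries C1 as its carbonyl carbon and C6 as the methylene next to it. The partner `N/[CH:8]=[CH:4]\N` has an amino group on each end of its double bond, C4 and C8. In the product `C[CH2:6][CH:4](N)[CH:8](N)[CH:1]=O` the two alkene carbons stand between C6 and C1, so the ethyl end and the formyl end of the aldehyde have been pulled apart and the alkene has been slotted in between them. C4-C8 drops to a single bond. At the saddle point the four reacting atoms, C6, C4, C8 and C1, form a ring of four atoms.

That geometry, and the minima on both sides of it, were optimised at B3LYP-D3(BJ)/def2-SVP in the gas phase; every other level named below is a single point on those structures. How high is the climb to this ring? How does the number move when the level is changed while the structures stay as they are? What does the dispersion term contribute?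

A word on bookkeeping comes next: barriers are counted from the separated molecules; unless something else is named they are given in electronic energy, in the gas phase, at B3LYP-D3(BJ)/def2-SVP. For the insertion the calculation gives a barrier in electronic energy above the separated molecules at B3LYP-D3(BJ)/def2-SVP in the gas phase that comes to 41.7 kcal/mol. With the dispersion term left out, the calculation gives a barrier in electronic energy above the separated molecules at B3LYP/def2-SVP//B3LYP-D3(BJ)/def2-SVP in the gas phase that comes to 49.2 kcal/mol. The third level in the set yields a barrier in electronic energy above the separated molecules at ωB97M-V/def2-TZVP//B3LYP-D3(BJ)/def2-SVP in the gas phase that comes to 48.1 kcal/mol.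

Now the differences. According to the calculation, at B3LYP-D3(BJ)/def2-SVP, in electronic energy, the D3(BJ) dispersion term lowers the barrier, counted from the separated molecules, by 7.5 kcal/mol. For the remaining level, set against B3LYP-D3(BJ)/def2-SVP, ωB97M-V/def2-TZVP//B3LYP-D3(BJ)/def2-SVP raises the barrier, counted from the separated molecules, by 6.4 kcal/mol, both in electronic energy in the gas phase.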